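`C[Si](C)(C)C[n:2]1[n:7][c:1](C)[o:6][c:8]1=O>>C[Si](C)(C)C[N-:2][N+:7]#[C:1]C.O=[C:8]=[O:6]`

`COC[n:2]1[n:7][c:1](C)[o:6][c:8]1=O>>COC[N-:2][N+:7]#[C:1]C.O=[C:8]=[O:6]`

One class holds both reactions shown: taken from left to right as drawn, either one is a loss of carbon dioxide from a 1,3,4-oxadiazol-2(3H)-one to a nitrile imine.

One group on N2 is all that separates these two reactions: the (trimethylsilyl)methyl member has a (trimethylsilyl)methyl group there, and the methoxymethyl member has a methoxymethyl group. That group sits directly on N2, an atom whose bonds change, on the left-hand side and on the right-hand side alike. Its methylene carbon is the atom bonded to N2, and the silicon or the ether oxygen stands one atom further off. On the left of each reaction stands a single molecule with a five-membered ring. The ring runs N2, N7, C1, O6, C8 and closes back on N2, with a methyl group on C1 and a carbonyl oxygen on C8. On the right stand two molecules: an open-chain nitrile imine and carbon dioxide. The ring bonds C1-O6 and N2-C8 break. C1-N7 rises to a triple bond, and C8-O6 rises to a double bond. In the carbon dioxide, C8 stands between two oxygens. In the nitrile imine, N7 carries a formal positive charge and N2 a formal negative one, and the chain reads methyl, C1, N7, N2, then the changed group.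

For both members the reaction energy is taken between the separate, relaxed molecules of the two sides, right-hand side less left-hand side; what is compared throughout is the reaction energy at B3LYP-D3(BJ)/def2-SVP in the gas phase; lower means more negative or less positive, and a lower member is named only where the two differ by more than 1.0 kcal/mol; the structures of reactants and products were optimised once, at B3LYP-D3(BJ)/def2-SVP, and their harmonic frequencies come from that level too; in the free energies the temperature is 298.15 K and each molecule is an ideal gas at 1 atm; two product molecules have more free motion than the one reactant had, and only the free energy counts that gain of entropy.

The reaction energies in electronic energy are 50.4 kcal/mol (the (trimethylsilyl)methyl member) and 48.7 kcal/mol (the methoxymethyl member); the two differ by 1.7 kcal/mol, with the methoxymethyl member the lower.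

In free energy the (trimethylsilyl)methyl member shows a reaction energy of 34.0 kcal/mol, the methoxymethyl member one of 32.1 kcal/mol, so that the methoxymethyl member lies 1.9 kcal/mol lower.

Subtracting the (trimethylsilyl)methyl member's reaction energy from the methoxymethyl member's gives the energy of a formal exchange: the methoxymethyl member's reaction forwards, the (trimethylsilyl)methyl member's backwards.

The step from electronic energy to free energy changes the reaction energy of the (trimethylsilyl)methyl member by -16.4 kcal/mol and that of the methoxymethyl member by -16.6 kcal/mol; with its sign, the difference is -1.7 kcal/mol before and -1.9 kcal/mol after the change, 0.2 kcal/mol apart.

For 86 pairs from 41 reactions of the class, a reaction energy shifts by 16.4 kcal/mol in the median, a difference by 0.3 kcal/mol (sizes only); eight in ten differences change by 0.7 kcal/mol at most; a lower member can be named in electronic energy in 49 pairs: in free energy the same member is lower in 44, the other in none, and the call is too close in 5; this pair is part of that count.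

For a pair of the class that was not counted, estimate the difference in free energy by the one in electronic energy; eight times out of ten the two lie within 0.7 kcal/mol; of the 49 ranked pairs the ranking survives in 44; the 0.3 kcal/mol of a difference compares with 16.4 kcal/mol for a reaction energy on its own: at least double; the accuracy of the harmonic treatment is not what these counts test.

Carried over unchanged, this pair's difference would be off by 0.2 kcal/mol, within the 0.7 kcal/mol allowed; the methoxymethyl member stays the lower member, in electronic energy and in free energy.

How often such an estimate holds was counted on some computed cases of the class; for further cases it may hold less often.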